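What the forecaster saw was this step: `CO[C:3](=[CH2:5])/[CH:10]=[CH:8]\[CH:9]=[CH:4]/[CH2:6]C(F)(F)F>>CO/[C:3]([CH3:5])=[CH:10]/[CH:8]=[CH:9]\[CH:4]=[CH:6]\C(F)(F)F`. Its first thought was that the migrating hydrogen would sit roughly midway between the two terminal carbons. The step drawn here, read from left to right, is a [1,7]-sigmatropic hydrogen shift.

What does the drawing alone settle? H6 leaves C6, which carries the trifluoromethyl group, and lands on C5, the methylene end of the chain. C3, the neighbour of C5, carries the methoxy group. H6-C6 breaks and H6-C5 forms. C3-C5, C8-C10 and C4-C9 drop to single bonds, while C10-C3, C9-C8 and C6-C4 rise to double bonds.

What has to be known to estimate a barrier from a drawing? To the forecaster the groups at the two ends of the chain would decide the matter. The forecaster reasoned that the methoxy group on C3 would make C5 the electron-rich terminus. It reasoned that C5 would therefore be a good acceptor for a hydrogen with partial positive character. The forecaster argued that the trifluoromethyl group on C6 would polarise the bond being broken. It also expected that group to stabilise negative character developing on C6. Both effects were expected to lower the barrier relative to an unsubstituted triene shift.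

And the geometry? The forecaster pictured a hydrogen transfer that would be essentially symmetric. It expected the two partial bonds to have nearly the same length, with the breaking bond a little shorter than the forming one. It concluded that the transition state would be essentially central.

Three things now need checking, one at a time: the height of the barrier, the two lengths at the saddle point, and the position of that saddle point on the path. An energy means nothing until its terms are fixed. Unless something else is named, an energy here is an electronic energy at ωB97M-V/def2-TZVP on geometries from B3LYP-D3(BJ)/def2-SVP in the gas phase, and a barrier is counted from the reactant at its lowest located minimum.

How high is the climb from the reactant? The calculation gives a barrier of 27.2 kcal/mol in electronic energy above the reactant at its lowest located minimum at ωB97M-V/def2-TZVP//B3LYP-D3(BJ)/def2-SVP in the gas phase. The blind forecast of 23.0 kcal/mol for the barrier in electronic energy above the reactant at its lowest located minimum at ωB97M-V/def2-TZVP//B3LYP-D3(BJ)/def2-SVP in the gas phase was 4.2 kcal/mol too low.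

Does the path pause anywhere on the way up? The path runs in one stage.

A length at the saddle point needs a reference. On the side that gives up the hydrogen, the reference is the reactant, with H6-C6 measuring 1.11 Å at the reactant end of the path. The optimised structure then has H6-C6 measuring 1.39 Å at the transition state. The forecast of 1.40 Å for H6-C6 was 0.01 Å too long, which counts as a hit.

On the receiving side the reference is the product, where the path ends with H6-C5 measuring 1.10 Å at the product end of the path. The saddle point itself has H6-C5 measuring 1.36 Å at the transition state. The forecast of 1.45 Å for H6-C5 was 0.09 Å too long, which counts as a hit. H6-C5 at the transition state, 1.36 Å, and H6-C6, 1.39 Å, are about the same.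

Lengths are one measure, and a second measure needs a definition. By bond order is meant the Wiberg bond order in the IAO basis, by charge the IAO charge, at B3LYP-D3(BJ)/def2-SVP. Around the migrating hydrogen, the computed structure has H6-C5 with a bond order of 0.46 at the transition state and H6-C6 with a bond order of 0.43. Along the carbon chain stand C3-C5 with a bond order of 1.32, C10-C3 with a bond order of 1.32 and C8-C10 with a bond order of 1.49. The same chain also holds C9-C8 with a bond order of 1.36, C4-C9 with a bond order of 1.49 and C6-C4 with a bond order of 1.31.

Where on the path, then, does this structure stand? H6-C5 has made 49% of its change in bond order, and H6-C6 has made 53% of its change in bond order. The two forming and breaking bonds have made 51% of their change in bond order on average. The blind forecast that the transition state would be central holds: this is a central transition state.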